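A: In `CC[C:6]1=[CH:8][CH2:5][C:4](=O)[O:7][C@@H:2]1C` the ring has six atoms. An ethyl group sits on C6, and a methyl group and one hydrogen sit on C2, which is bonded to the ring oxygen O7.

B: And on the other side of that oxygen?

A: O7 is bonded to C4, the carbonyl carbon, which carries the second oxygen. C4 is joined to the methylene carbon C5. C5 is bonded to C8, which carries one hydrogen and the ring's double bond to C6.

B: So we have a cyclic ester with one carbon-carbon double bond in the ring. What does the step do to it?

A: As drawn, the reaction is `CC[C:6]1=[CH:8][CH2:5][C:4](=O)[O:7][C@@H:2]1C>>CC/[C:6]([CH:8]=[CH2:5])=[CH:2]\C.O=[C:4]=[O:7]`.

B: The right side has the diene `C=C/C(=C/C)CC` and carbon dioxide `O=C=O`. No hydrogen changes its carbon. Which bonds of the ring have to go?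

A: Two single bonds: C5-C4 and C2-O7 break. That takes C4 out of the ring with both its oxygens.

B: What remains on the carbon side?

A: A chain of four carbons, running C5, C8, C6, C2. C5-C8 rises to a double bond, C6-C2 rises to a double bond, and C8-C6 drops to a single bond.

B: Where do the substituents end up?

A: The ethyl group stays on C6 and the methyl group stays on C2, so both stand on the same double bond of the diene. C5 becomes its bare methylene end.

B: And the oxygen side?

A: O7-C4 rises to a double bond, and the carbonyl group already on C4 completes carbon dioxide.

B: How high is the barrier to all of this?

A: Energies are electronic, at B3LYP-D3(BJ)/def2-SVP; the barrier is counted from the minimum at the reactant end of the path; each number in a solvent rests on single points at the gas-phase geometries and is set against the gas phase; 0.5 kcal/mol or less counts as about the same. For the loss of carbon dioxide from the ring, the calculation gives a barrier of 35.5 kcal/mol in the gas phase.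

B: Acetonitrile lowers the barrier by 2.9 kcal/mol in the conductor-like model and lowers it by 2.3 kcal/mol in SMD.

A: Toluene lowers the barrier by 1.5 kcal/mol in the conductor-like model and lowers it by 0.9 kcal/mol in SMD.

B: Of the two solvents in the conductor-like model, acetonitrile gives the lower barrier, by 1.4 kcal/mol.

A: The charges are IAO charges.

B: The labelled atoms are the ring atoms of `CC[C:6]1=[CH:8][CH2:5][C:4](=O)[O:7][C@@H:2]1C` as drawn, C2, O7, C4, C5, C8 and C6; at them C5-C4 and C2-O7 break, C5-C8, C6-C2 and O7-C4 rise to double bonds, and C8-C6 drops to a single bond.

A: At the transition state the labelled atoms bear about as much charge, signs aside, as at the reactant end of the path.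

B: Take 100 steps computed alike whose labelled atoms bear about as much charge, signs aside, at the transition state: acetonitrile in the conductor-like model lowers the barrier in 48 of them, leaves it about the same in 35 and raises it in 17; this step is among the 48 with the lower barrier; in SMD acetonitrile lowers this step's barrier.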